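Six atoms make up the ring of reacting atoms at the saddle point, and this is the step they belong to: `COC(=O)[c:1]1o[cH:9][cH:4][cH:7]1.FC(F)[CH:5]=[O:2]>>COC(=O)[C@:1]12O[C@H:9]([CH:4]=[CH:7]1)[C@@H:5](C(F)F)[O:2]2`. Going round that ring, the atoms are C1, C7, C4, C9, C5 and O2. The step drawn here, read from left to right, is a hetero-Diels-Alder reaction of a diene with a heterodienophile.

Reading the drawing, C1 carries the ester group, and the ring oxygen of the left-hand molecule joins C1 to C9. That ring has five atoms: C1, C7, C4, C9 and the oxygen. In the partner, C5 carries the difluoromethyl group and is double-bonded to O2. Two bonds form, C9-C5 and C1-O2. C5-O2 drops to a single bond. C9-C4 and C7-C1 each drop to a single bond, and C4-C7 rises to a double bond. The ring oxygen stays on C1 and C9, and in the product it bridges them. Note for later: this saddle point is the exo one, with difluoromethyl as the reference group.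

The saddle point and the minima on both sides were optimised at B3LYP-D3(BJ)/def2-SVP, and every other level below is a single point on those geometries. Questions to keep open: how far does the barrier differ from level to level, what does the dispersion term do to it, and which sign does the reaction energy take at each level?

The level is B3LYP-D3(BJ)/def2-SVP in the gas phase, the energies are given in electronic energy and a barrier is counted from the separated molecules, unless something else is named.

Shifts come before barriers in these notes. For the dispersion term alone, at B3LYP-D3(BJ)/def2-SVP, in electronic energy, the D3(BJ) dispersion term lowers the barrier, counted from the separated molecules, by 6.6 kcal/mol. Changing level and basis set at once, going from B3LYP-D3(BJ)/def2-SVP to PBE0-D3(BJ)/def2-TZVP//B3LYP-D3(BJ)/def2-SVP, in electronic energy in the gas phase, moves the barrier, counted from the separated molecules, by 0.5 kcal/mol: the two values count as about the same. Staying with that basis set, going from B3LYP-D3(BJ)/def2-SVP to ωB97M-V/def2-TZVP//B3LYP-D3(BJ)/def2-SVP, in electronic energy in the gas phase, raises the barrier, counted from the separated molecules, by 1.7 kcal/mol. With the same basis set once again, going from B3LYP-D3(BJ)/def2-SVP to ωB97X-D/def2-TZVP//B3LYP-D3(BJ)/def2-SVP, in electronic energy in the gas phase, raises the barrier, counted from the separated molecules, by 5.2 kcal/mol.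

Now the barriers themselves, level by level in that same order, starting from the geometry's own: the barrier in electronic energy above the separated molecules in the gas phase, always with the saddle point and the minima on both sides as optimised at B3LYP-D3(BJ)/def2-SVP, comes to 18.5 kcal/mol at B3LYP-D3(BJ)/def2-SVP, 25.1 kcal/mol at B3LYP/def2-SVP, 18.0 kcal/mol at PBE0-D3(BJ)/def2-TZVP, 20.2 kcal/mol at ωB97M-V/def2-TZVP and 23.7 kcal/mol at ωB97X-D/def2-TZVP.

The reaction energies get their own paragraph, with the separate molecules of each side as the two ends. The step carries a 4.5 kcal/mol reaction energy in electronic energy between the separate, relaxed molecules of the two sides at B3LYP-D3(BJ)/def2-SVP in the gas phase. Next comes an 11.0 kcal/mol reaction energy in electronic energy between the separate, relaxed molecules of the two sides at B3LYP/def2-SVP//B3LYP-D3(BJ)/def2-SVP in the gas phase. After that I note a 0.4 kcal/mol reaction energy in electronic energy between the separate, relaxed molecules of the two sides at PBE0-D3(BJ)/def2-TZVP//B3LYP-D3(BJ)/def2-SVP in the gas phase. The following entry is a -0.6 kcal/mol reaction energy in electronic energy between the separate, relaxed molecules of the two sides at ωB97M-V/def2-TZVP//B3LYP-D3(BJ)/def2-SVP in the gas phase. The remaining level has a 4.5 kcal/mol reaction energy in electronic energy between the separate, relaxed molecules of the two sides at ωB97X-D/def2-TZVP//B3LYP-D3(BJ)/def2-SVP in the gas phase.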